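Question: for `C/[N:6]=[C:7](\C)[CH:4](O)[OH:8]>>C[N:6]1[C@:7](C)([OH:8])[C@H:4]1O`, which bonds change, how does the saddle point look, and how high is the barrier?

The bonds change in a ring of four atoms: C4, N6, C7 and O8. In the reactant `C/[N:6]=[C:7](\C)[CH:4](O)[OH:8]`, N6 is doubly bonded to C7, and C7 is singly bonded to C4. C4 bears a hydrogen and two hydroxyl groups, one of which holds O8. N6 and C7 each bear a methyl group. In the product `C[N:6]1[C@:7](C)([OH:8])[C@H:4]1O`, N6, C7 and C4 make up a three-membered ring, and the hydroxyl group of O8 stands on C7. Three bonds are therefore made or lost between the two drawings. C4-N6 forms and closes the small ring. C7-O8 forms. C4-O8 breaks. The bond C7-N6 drops to a single bond. The hydrogen on O8 stays on O8 in both drawings, so the whole hydroxyl group changes its carbon.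

What do the distances in the four-membered ring look like at the saddle point? The calculation gives 2.21 Å for C4-N6 and 1.70 Å for C7-O8 and 2.23 Å for C4-O8 at the transition state.

How far has each of the three bonds come in this one picture? For that question, bond orders are Wiberg bond orders in the IAO basis and charges are IAO charges, at B3LYP-D3(BJ)/def2-SVP on the data set's geometries. For the ring-closing bond, the calculation finds that C4-N6 has made 19% of its change in bond order at the transition state. For the two bonds to O8, C7-O8 has made 54% of its change in bond order, and C4-O8 has made 79% of its change in bond order. Of the two bonds at C4, at the transition state, C4-O8 is further along than C4-N6. The former double bond shows a C7-N6 bond order of 1.34 at the transition state.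

Where does the charge sit while O8 is held between two carbons? The calculation gives a charge of -0.65 e on O8 and a charge of 0.25 e on C4.

Does the saddle point look like one side or the other? By the calculation, on average the three forming and breaking bonds stand at 51% of their change in bond order, and this is a central transition state.

Now the energies. Here energies are given in electronic energy at B3LYP-D3/TZVP in the gas phase, unless something else is named, and a barrier is counted from the reactant as the data set optimised it on its own. The RGD1 data set reports no path followed from this saddle point at a DFT level; it assigned the saddle point to this reaction with a trained classifier; the energies, at B3LYP-D3/TZVP, are the set's own, and the bond orders and charges are ours, at B3LYP-D3(BJ)/def2-SVP on the set's geometries. How high is the climb? The calculation gives a 64.0 kcal/mol barrier in electronic energy at B3LYP-D3/TZVP in the gas phase (above the reactant as the data set optimised it on its own). How do the two sides compare? The calculation gives a 17.6 kcal/mol reaction energy in electronic energy at B3LYP-D3/TZVP in the gas phase (between the molecules of the two sides, each as the data set optimised it on its own). For the way back, the calculation gives a reverse barrier in electronic energy at B3LYP-D3/TZVP in the gas phase (above the product as the data set optimised it on its own) that comes to 46.5 kcal/mol.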